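`CCC(=O)[N-:9][N+:6](C)=[CH2:8].FC(F)[C:7]#[CH:5]`

Bonds to make: C8-C7 and N9-C5; bonds to break outright: none. The whole step as drawn is `CCC(=O)[N-:9][N+:6](C)=[CH2:8].FC(F)[C:7]#[CH:5]>>CCC(=O)[N:9]1[N:6](C)[CH2:8][C:7](C(F)F)=[CH:5]1`. The step drawn here, read from left to right, is a 1,3-dipolar cycloaddition of an azomethine imine to an alkyne.

The azomethine imine `[CH2:8]=[N+:6](C)[N-:9]C(=O)CC` is built on the chain C8, N6, N9. C8 is a methylene end, double-bonded to N6. N6 bears a methyl group and a formal positive charge. N9 bears a formal negative charge and a propanoyl group, joined through its carbonyl carbon. The alkyne `[CH:5]#[C:7]C(F)F` is terminal: C7 bears a difluoromethyl group, C5 bears one hydrogen, and a triple bond joins the two. As the new bonds form, C8-N6 drops to a single bond and C7-C5 drops to a double bond. The product `CCC(=O)[N:9]1[CH:5]=[C:7](C(F)F)[CH2:8][N:6]1C` has a new ring of five atoms and no formal charges; C8 is now a ring methylene, and N9 bears C5 beside the propanoyl group.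

Both barriers count from the separated molecules, at B3LYP-D3(BJ)/def2-SVP in the gas phase, with geometries and harmonic frequencies of that level; in this class two molecules meet at the saddle point. To the electronic barrier is added the change in zero-point energy, the energy that a molecule's vibrations keep even at absolute zero. This step has an electronic barrier of 4.2 kcal/mol; with zero-point energy it stands at 5.3 kcal/mol: a correction of +1.1 kcal/mol. The corrections of 392 counted steps of the class have a median of +1.0 kcal/mol; four fifths lie from +0.7 kcal/mol to +1.4 kcal/mol; the step told here lies inside that range. On a further step of the class add 1.0 kcal/mol to the electronic barrier and keep a margin of 0.4 kcal/mol: that held in at least four of five counted steps. Here: 5.2 kcal/mol by the sum, 5.3 kcal/mol by the calculation: 0.1 kcal/mol apart, inside the margin.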